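The two bonds that have to be made in the reaction `[cH:9]1[cH:4][n:7][n:11][cH:8][n:10]1.C/[CH:2]=[CH:1]/Sc1ccccc1>>C[C@@H:2]1[C@H:8]2[N:11]=[N:7][C@H:4]([CH:9]=[N:10]2)[C@H:1]1Sc1ccccc1` are C4-C1 and C8-C2. As drawn, from left to right, this step is a Diels-Alder reaction of an azine with an alkene. The azine `[cH:9]1[cH:4][n:7][n:11][cH:8][n:10]1` is a six-membered ring of three carbon and three nitrogen atoms, and the alkene `C/[CH:2]=[CH:1]/Sc1ccccc1` carries a methyl group at one end and a phenylthio group at the other. C1 bears the sulfur of the phenylthio group, and C2 bears the methyl group. In the ring, C4 and C8 are linked through N7 and N11 along one side and through C9 and N10 along the other. Each new bond therefore joins a ring carbon to an alkene carbon. In the product `C[C@@H:2]1[C@@H:8]2[N:10]=[CH:9][C@@H:4]([N:7]=[N:11]2)[C@H:1]1Sc1ccccc1`, C4 and C8 are bridgeheads, joined by three bridges of two atoms each: C1-C2, N7-N11 and C9-N10. The sulfur stays on C1 and the methyl group stays on C2. As drawn, C1-C2 drops to a single bond. C4-N7, N11-C8, C8-N10 and C9-C4 each drop to a single bond as well. N7-N11 rises to a double bond, and C9-N10 rises to a double bond. The drawing stops there: the height of the barrier and the place of the transition state are questions for the calculation.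

The level is B3LYP-D3(BJ)/def2-SVP in the gas phase and the energies are given in electronic energy, unless something else is named; a barrier is counted from the complex of the two partners. Throughout, by bond order is meant the Wiberg bond order in the IAO basis. The distances to look at are those between C4 and C1 and between C8 and C2. In the calculation, at 1% of the stretch of the path in which the bonds change the electronic energy at B3LYP-D3(BJ)/def2-SVP in the gas phase is 9.9 kcal/mol above the complex of the two partners, with C4-C1 at 2.73 Å (bond order 0.04), C8-C2 at 2.59 Å (0.06). The same four atoms, C4, C1, C8 and C2, are the ones to read again at the next point. Next on the path, at 49% of that stretch the energy is 25.1 kcal/mol, with C4-C1 at 2.27 Å (bond order 0.31), C8-C2 at 2.09 Å (0.40). At 49% of that stretch the path is not yet at its end: the energy there lies 30.2 kcal/mol above the minimum at the product end of the path. The path has a reaction energy in electronic energy between the minima at the two ends of the path at B3LYP-D3(BJ)/def2-SVP in the gas phase that comes to -5.1 kcal/mol.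

Where does the transition state lie? The transition state lies at 53% of the stretch of the path in which the bonds change. How far have the two forming bonds changed there? The two forming bonds have made 43% of their change in bond order at the transition state, on average: by that measure (under 40% early, over 60% late) it is central; where it lies on the way, in per cent of the stretch, is another measure. Along the path the bonds change in one stage. How high is the barrier? The calculation puts the climb at a barrier of 25.4 kcal/mol in electronic energy above the complex of the two partners at B3LYP-D3(BJ)/def2-SVP in the gas phase. Beside it stands a barrier of 27.2 kcal/mol in electronic energy above the complex of the two partners at ωB97M-V/def2-TZVP//B3LYP-D3(BJ)/def2-SVP in the gas phase. B3LYP-D3(BJ)/def2-SVP puts this step's reaction energy too high: on the same geometries ωB97M-V/def2-TZVP gives -11.1 kcal/mol.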